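How far along its path does the saddle point of this step lie, and where does that place it among the steps of its class?

Begin at the reactant end of the path, before any bond has started to change: the one molecule there is `C=COCC#Cc1ccc(O)cc1`, and the step as drawn, with its reacting atoms labelled, is `Oc1ccc([C:2]#[C:3][CH2:1][O:8][CH:6]=[CH2:4])cc1>>Oc1ccc([C:2]([CH2:4][CH:6]=[O:8])=[C:3]=[CH2:1])cc1`. The step drawn here, read from left to right, is a propargyl Claisen-type [3,3]-sigmatropic rearrangement to an allene.

The reactant is an open chain on a benzene ring, and the ring bears a hydroxyl group para to that chain. Reading along the chain from the ring, a ring carbon is bonded to C2, and C2 is triply bonded to C3. C3 is singly bonded to the methylene carbon C1, and C1 is bonded to the oxygen O8. O8 is bonded to C6, which carries one hydrogen and is doubly bonded to the terminal methylene carbon C4. The oxygen thus joins a propargyl unit to a vinyl group.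

One new bond forms: C4-C2, which joins the terminal carbon of the vinyl group to the alkyne carbon that bears the aryl group. One bond breaks: O8-C1, the link between the oxygen and the methylene carbon. Four bonds change their order only. C6-O8 rises to a double bond. C4-C6 drops to a single bond. C1-C3 rises to a double bond. C3-C2 is a triple bond in the reactant and a double bond in the product.

The product is `[CH2:1]=[C:3]=[C:2]([CH2:4][CH:6]=[O:8])c1ccc(O)cc1`. Its allene unit runs through C2, C3 and C1, with C3 in the middle and C1 as a terminal methylene. C2 bears the hydroxyphenyl group and also the methylene carbon C4, which is bonded to the aldehyde carbon C6. O8 is now the aldehyde oxygen.

As for what stands at the reacting atoms, the aryl group on C2 is the one substituent as drawn. C3 bears nothing beyond its bonds to C2 and C1. C1 and C4 each carry two hydrogens in the reactant, and C6 carries one hydrogen on both sides of the step.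

Between the two ends lies a saddle point at which the reacting atoms form a ring of six atoms: O8, C1, C3, C2, C4 and C6, in that order around the ring.

A bond's progress is the share made of its change in Wiberg bond order from end to end of the path; the energies, electronic, in the gas phase, at B3LYP-D3(BJ)/def2-SVP, count from the minimum at the reactant end of the path. 28.1 kcal/mol is the barrier, -20.4 kcal/mol the reaction energy. The saddle point in numbers: C4-C2 2.27 Å (bond order 0.30) and O8-C1 1.89 Å (bond order 0.45). At the saddle point the two forming and breaking bonds have come 41% of their way on the mean; its class, 120 steps computed alike, has a median of 38%, with eight of ten from 32% to 41%: this step lies at the upper edge of that span. Of these steps the half with a reaction energy of -24.9 kcal/mol or under has its saddle points at a median of 37%, the other half at 40%: in this class the bonds have come less far at the saddle points of the more downhill steps; this step is of the less downhill half. Over 87 classes computed alike the classes' saddle points lie at a median of 27% in the most downhill third of the classes, by their median reaction energies (-107.9 kcal/mol to -31.5 kcal/mol), of 39% in the middle third and of 51% in the third at the uphill end (-9.5 kcal/mol to +39.7 kcal/mol); this step's class, at -24.9 kcal/mol, stands in the middle third; for related steps textbooks know this direction, the more downhill the earlier the saddle point, as the Hammond postulate.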